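`Fc1ccc([C:8]#[N+:4][CH2-:9])cc1.COC(=O)OC[C:1]#[CH:6]>>COC(=O)OC[C:1]1=[CH:6][CH2:9][N:4]=[C:8]1c1ccc(F)cc1`

`Fc1ccc([C:8]#[N+:4][CH2-:9])cc1.c1cc(C[C:1]#[CH:6])co1>>Fc1ccc([C:8]2=[N:4][CH2:9][CH:6]=[C:1]2Cc2ccoc2)cc1`

Read from left to right, both reactions drawn here are of one class: each is a 1,3-dipolar cycloaddition of a nitrile ylide to an alkyne.

The single change between the two structures lies in the alkyne: the methoxycarbonyloxy member carries a methoxycarbonyloxy group where the 3-furyl member carries a 3-furyl group. The nitrile ylide is the same in both. Its chain runs from a para-fluorophenyl ring through C8, which is bonded to that ring, to N4 and on to the methylene end C9, with a positive formal charge on N4 and a negative one on C9. The alkyne is terminal: C6 bears a hydrogen, and C1 bears a methylene carbon. That methylene carbon holds the changed group, through an oxygen atom in the methoxycarbonyloxy member and through a ring carbon of the furan in the 3-furyl member. The group stands one atom away from C1, an atom that gains a bond, and outside the new ring. In both reactions two bonds form, C8-C1 and C9-C6, and no bond breaks. C1-C6 drops to a double bond, and the carbon-nitrogen triple bond as drawn becomes a double bond. The product of each member has a ring of five atoms: C1, C6, C9, N4 and C8. In that ring, C9 is a methylene group between N4 and C6, C8 keeps the fluorophenyl ring, and C1 keeps the methylene carbon with its group.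

For either member a barrier is the height above the separated molecules; gaps of 1.0 kcal/mol or less are left uncalled; the barriers are given in electronic energy, in the gas phase; the energies at both levels rest on the geometries optimised at B3LYP-D3(BJ)/def2-SVP.

At B3LYP-D3(BJ)/def2-SVP the calculation gives 2.5 kcal/mol for the methoxycarbonyloxy member and 3.7 kcal/mol for the 3-furyl member; the methoxycarbonyloxy member's is the lower by 1.2 kcal/mol.

At ωB97M-V/def2-TZVP the barrier is 5.4 kcal/mol for the methoxycarbonyloxy member and 7.2 kcal/mol for the 3-furyl member; the methoxycarbonyloxy member's is the lower by 1.8 kcal/mol.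

Set against B3LYP-D3(BJ)/def2-SVP, ωB97M-V/def2-TZVP moves the methoxycarbonyloxy member's barrier by +2.9 kcal/mol and the 3-furyl member's by +3.5 kcal/mol; the gap, the 3-furyl member's barrier less the methoxycarbonyloxy member's, goes from +1.2 kcal/mol to +1.8 kcal/mol: a move of 0.6 kcal/mol.

Over 136 counted pairs, made of 153 reactions of this class, a gap moves by 0.5 kcal/mol in the median where a barrier moves by 2.8 kcal/mol (sizes alone), and by 0.7 kcal/mol or less in eight pairs of ten; counted over the 99 pairs whose gap is called at B3LYP-D3(BJ)/def2-SVP: the same order at ωB97M-V/def2-TZVP in 71, the other order in none, too close to call in 28; this pair is one of those counted.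

When a further pair of the class is taken up, the estimate of the gap at ωB97M-V/def2-TZVP is the gap at B3LYP-D3(BJ)/def2-SVP, to within 0.7 kcal/mol in eight cases of ten; a single barrier is another matter: its median move, 2.8 kcal/mol, is at least twice the gap's, 0.5 kcal/mol; these numbers leave aside how near either level comes to the truth.

With 0.6 kcal/mol, the move of this pair's gap lies within the allowance of 0.7 kcal/mol; the order of the two holds, with the methoxycarbonyloxy member the lower at B3LYP-D3(BJ)/def2-SVP as at ωB97M-V/def2-TZVP.

How often such an estimate holds was counted on some computed cases of the class; for further cases it may hold less often.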